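Which bonds have to be made and broken in `[CH:3]#[N+:2][CH2-:7].COC(=O)[C:8](SC)=[CH2:6]>>COC(=O)[C@@:8]1(SC)[CH2:7][N:2]=[CH:3][CH2:6]1`?

As drawn, from left to right, this step is a 1,3-dipolar cycloaddition of a nitrile ylide to an alkene.

Two bonds form, C3-C6 and C7-C8. C6-C8 drops to a single bond. The triple bond between C3 and N2 on the left is drawn as a double bond on the right.

What stands on the left side? The nitrile ylide `[CH:3]#[N+:2][CH2-:7]` is a chain of three heavy atoms. C3 carries one hydrogen, N2 carries a formal positive charge, and C7 carries two hydrogens and a formal negative charge. Its partner is the alkene `[CH2:6]=[C:8](SC)C(=O)OC`. There C6 is a terminal methylene carbon, double-bonded to C8, and C8 bears a methylthio group, attached through sulfur, and a methyl ester group, attached through its carbonyl carbon.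

What stands on the right side? The product `COC(=O)[C@:8]1(SC)[CH2:6][CH:3]=[N:2][CH2:7]1` is a neutral cyclic imine. Its ring has five members, four carbons and one nitrogen. From C8 the ring runs to C7, on to N2, across the double bond to C3, on to C6 and back to C8. C8 holds no hydrogen and is drawn as a stereocentre with a specified configuration.

Each reaction energy is taken between the separate, relaxed molecules of the two sides; electronic energies in the gas phase are used throughout; one set of geometries, optimised at B3LYP-D3(BJ)/def2-SVP, serves both levels.

This step's reaction energy is -62.5 kcal/mol at B3LYP/def2-SVP and -70.1 kcal/mol at B3LYP-D3(BJ)/def2-SVP, a shift of -7.6 kcal/mol.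

Within the class, over 262 counted steps, the median shift is -7.4 kcal/mol, with eight of ten between -9.0 kcal/mol and -6.1 kcal/mol; this step is among those counted and lies inside that span.

On a further step of the class, the class's rule gives its reaction energy at B3LYP-D3(BJ)/def2-SVP as the one at B3LYP/def2-SVP less 7.4 kcal/mol, allowing 1.6 kcal/mol (how far the span above reaches from its median); what the margin covers is the shift's spread among the counted steps, not the error of either level.

Worked on this step, -62.5 kcal/mol less 7.4 kcal/mol makes -69.9 kcal/mol; the value computed at B3LYP-D3(BJ)/def2-SVP is -70.1 kcal/mol; 0.2 kcal/mol apart, inside the margin.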